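The question is which bonds change in `C[CH:6]1O[C:4]1(O)[CH3:1].C[CH:3]=[CH2:9]>>C[CH:3]([CH3:9])[CH:6](C)O[C:4](O)=[CH2:1]`, how high the barrier is and where along the path the transition state lies.

The structures come first. The first partner has a three-membered ring of C4, C6 and one oxygen atom. C4 carries a hydroxy group and a methyl group, whose carbon is C1 and which holds H1. C6 carries a methyl group and one hydrogen. The second partner is propene: C3 carries a methyl group and is doubly bonded to the methylene end C9.

Two bonds form, C9-H1 and C6-C3, and two break, C1-H1 and C6-C4. C4-C1 rises to a double bond and C3-C9 drops to a single bond. The ring oxygen stays bound to both C4 and C6, so it links these two carbons in the product. There C4 bears the hydroxy group and the new double bond, and C1 is a methylene end. C9 has become a methyl group, and C3 carries two methyl groups and C6. At the transition state the reacting atoms form a ring of six atoms: C1, H1, C9, C3, C6 and C4.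

The forecaster reasoned that moving a hydrogen from an unactivated methyl group to a plain alkene within one cycle would be costly, and it expected the opening of the ring to be the main thing keeping the barrier in reach. The forecaster thought that the oxygen at C6 and the opening of the ring would aid the motion of the heavy atoms, while it thought that the hydrogen shift would have no such aid. The forecaster concluded that C1-H1 would give way before C9-H1 formed, and that the path would run in two stages through one transition state. The forecaster judged that the transition state would be central.

Now the path itself, from the reactant end onward. What follows is electronic energy at B3LYP-D3(BJ)/def2-SVP in the gas phase wherever nothing else is named, with each barrier counted from the complex of the two partners. The bond orders are of Wiberg's kind, in the IAO basis.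

On the way up, the molecule offers four things to look at: the lengths of C6-C4 and C1-H1, and the gaps that C9-H1 and C6-C3 span. At 25% of the stretch of the path in which the bonds change the electronic energy at B3LYP-D3(BJ)/def2-SVP in the gas phase is 49.6 kcal/mol above the complex of the two partners, with C9-H1 at 1.71 Å (bond order 0.12), C6-C3 at 2.33 Å (0.14), C1-H1 at 1.13 Å (0.81), C6-C4 at 1.74 Å (0.71).

The next place to look is the saddle point. Where does the transition state lie? The transition state comes at 43% of the stretch of the path in which the bonds change. What do the four bonds look like there? At 43% of the stretch of the path in which the bonds change the electronic energy at B3LYP-D3(BJ)/def2-SVP in the gas phase is 64.5 kcal/mol above the complex of the two partners, with C9-H1 at 1.34 Å (bond order 0.51), C6-C3 at 2.28 Å (0.39), C1-H1 at 1.45 Å (0.41), C6-C4 at 1.83 Å (0.47). As to its character, the blind forecast that the transition state would be central holds: judged by how far the bond changes have come, the transition state is central.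

How high is this point? The calculation finds a barrier in electronic energy above the complex of the two partners at B3LYP-D3(BJ)/def2-SVP in the gas phase that comes to 64.5 kcal/mol. Beside it stands a barrier in electronic energy above the complex of the two partners at ωB97M-V/def2-TZVP//B3LYP-D3(BJ)/def2-SVP in the gas phase that comes to 72.3 kcal/mol. For the height, the blind forecast of 43.0 kcal/mol for the barrier in electronic energy above the complex of the two partners at B3LYP-D3(BJ)/def2-SVP in the gas phase lies 21.5 kcal/mol under the calculated value.

Do the bonds change together or one after the other? For the hydrogen in transit, C1-H1 is half changed at 41% of the stretch of the path in which the bonds change, and C9-H1 is half changed at 42% of that stretch. At C6, C6-C4 is half changed at 42% of that stretch, and C6-C3 is half changed at 48% of that stretch. C1-H1 and C9-H1 are about equally far along at the transition state. On the sequence at the hydrogen, the blind forecast that C1-H1 would change before C9-H1 along the path stays open: the calculation does not settle it. The forecast that the path would run in two stages does not hold: along the path the bonds change in one stage.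

Past the saddle point, the same four bonds are worth reading once more, at a point close to the close of the stretch. At 94% of the stretch of the path in which the bonds change the electronic energy at B3LYP-D3(BJ)/def2-SVP in the gas phase is 25.7 kcal/mol above the complex of the two partners, with C9-H1 at 1.09 Å (bond order 0.92), C6-C3 at 1.97 Å (0.86), C1-H1 at 1.99 Å (0.04), C6-C4 at 2.15 Å (0.04). At 94% of that stretch the path is not yet at its end: the energy there lies 48.6 kcal/mol above the minimum at the product end of the path. The step has a reaction energy in electronic energy between the minima at the two ends of the path at B3LYP-D3(BJ)/def2-SVP in the gas phase that comes to -22.9 kcal/mol.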